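`C[C:4](=[O:1])[C:6](C1CCCC1)=[C:9]=[O:8].[CH:7]#[CH:3]>>C[c:4]1[o:1][cH:7][cH:3][c:9](=[O:8])[c:6]1C1CCCC1`

`C[C:4](=[O:1])[C:6](C(F)(F)F)=[C:9]=[O:8].[CH:7]#[CH:3]>>C[c:4]1[o:1][cH:7][cH:3][c:9](=[O:8])[c:6]1C(F)(F)F`

One class holds both reactions shown: taken from left to right as drawn, either one is a [4+2] cycloaddition of an alpha-oxoketene with an alkyne to a 4H-pyran-4-one.

The single change between the two structures is the group on C6: the cyclopentyl member carries a cyclopentyl ring there, and the trifluoromethyl member carries a trifluoromethyl group. The left-hand side of each reaction holds two molecules. In the alpha-oxoketene, O1 is double-bonded to C4, C4 is singly bonded to C6, C6 is double-bonded to C9, and C9 is double-bonded to O8. The alkyne is C7 and C3 joined by a triple bond. The right-hand side holds one molecule, with a six-membered ring made up of O1, C7, C3, C9, C6 and C4. For both members, the new bonds are O1-C7 and C9-C3, and no bond between two atoms is gone outright. O1-C4 drops to a single bond. C6-C9 drops to a single bond. C4-C6 rises to a double bond. C7-C3 drops to a double bond. On each side, the changed group is attached to C6, an atom whose bonds change. C6 stands next to C9, one end of the new C9-C3 bond.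

What is compared throughout is the reaction energy at B3LYP-D3(BJ)/def2-SVP in the gas phase; lower means more negative or less positive, and a lower member is named only where the two differ by more than 1.0 kcal/mol; neither kind of energy has structures of its own: structures and harmonic frequencies are those of B3LYP-D3(BJ)/def2-SVP; one definition serves both members: right-hand side less left-hand side, taken between the separate, relaxed molecules of the two sides; free energy is meant at 298.15 K, with each molecule as an ideal gas at 1 atm; where two molecules become one, the free motion of two is traded for vibration in one, and the entropy so lost puts the reaction energy in free energy above the electronic one.

For the reaction energy in electronic energy the calculation returns -65.6 kcal/mol for the cyclopentyl member and -63.4 kcal/mol for the trifluoromethyl member; the cyclopentyl member's reaction energy is the lower of the two, by 2.2 kcal/mol.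

Taken in free energy, the reaction energy is -47.3 kcal/mol in the cyclopentyl member's case and -45.9 kcal/mol in the trifluoromethyl member's; the cyclopentyl member's reaction energy is the lower of the two, by 1.4 kcal/mol.

The trifluoromethyl member's reaction energy less the cyclopentyl member's equals the energy of an exchange on paper, in which the trifluoromethyl member's reaction runs forwards and the cyclopentyl member's backwards.

Between electronic energy and free energy the shifts in reaction energy are +18.3 kcal/mol for the cyclopentyl member, +17.5 kcal/mol for the trifluoromethyl member: the difference goes from +2.2 kcal/mol to +1.4 kcal/mol, a change of 0.8 kcal/mol.

Within the class (335 counted pairs from 231 reactions), the median shift of a reaction energy is 18.8 kcal/mol in size, the median change of a difference 0.5 kcal/mol; eight in ten differences change by 1.1 kcal/mol or less; a lower member can be named in electronic energy in 218 pairs: in free energy the same member is lower in 202, the other in none, and the call is too close in 16; the pairs counted for the class include this pair.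

Looking ahead to the next pair of this class, no correction is applied: the difference in electronic energy is taken over in free energy, and eight times out of ten that misses by 1.1 kcal/mol or less; the lower member stays the lower in 202 of 218 pairs that can be ranked; single reaction energies are shifted at least twice as much, 18.8 kcal/mol against 0.5 kcal/mol in the median; the accuracy of the harmonic treatment is not what these counts test.

The rule, applied to this pair, misses by 0.8 kcal/mol, within the 1.1 kcal/mol allowed; and the cyclopentyl member keeps the lower reaction energy from electronic energy to free energy.

How often such an estimate holds was counted on some computed cases of the class; for further cases it may hold less often.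

On the same geometries the more reliable ωB97M-V/def2-TZVP gives electronic reaction energies of -58.8 kcal/mol for the cyclopentyl member and -56.4 kcal/mol for the trifluoromethyl member.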